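Question: which bonds are made and which are altered in `CN(C)C(=O)[N-:3]/[N+:2](C)=[N:4]/C.Br[C:7]#[CH:5]>>CN(C)C(=O)[N:3]1[N:2](C)[N:4](C)[CH:5]=[C:7]1Br`, what stands at the reacting atoms, and what does the barrier of this step come to?

Answer: the bonds to be made are N4-C5 and N3-C7, and the bonds altered in the drawing are N4-N2 and C5-C7. The step drawn here, read from left to right, is a 1,3-dipolar cycloaddition of an azimine to an alkyne.

The azimine `C/[N:4]=[N+:2](\C)[N-:3]C(=O)N(C)C` is an open chain of three nitrogen atoms, N3, N2 and N4. N3 stands at one end of the chain and carries the formal negative charge and a carbonyl group, whose carbon also holds a dimethylamino group. N2 is the middle atom: it carries the formal positive charge and a methyl group, with a single bond to N3 and a double bond to N4. N4, at the other end, carries a methyl group. The alkyne `[CH:5]#[C:7]Br` has two carbon atoms joined by the triple bond C5-C7; C5 holds a hydrogen atom and C7 a bromine atom.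

N4 is joined to C5, the carbon with the hydrogen, and N3 is joined to C7, the carbon with the bromine. In the same step N4-N2 drops to a single bond, and C5-C7 is drawn as a double bond on the product side. At the saddle point the reacting atoms form a ring of five atoms.

The product `CN(C)C(=O)[N:3]1[C:7](Br)=[CH:5][N:4](C)[N:2]1C` is an uncharged five-membered ring with the new bonds N4-C5 and N3-C7. In it C7 bears the bromine, C5 the hydrogen, N3 the carbonyl group, and N2 and N4 a methyl group each.

Gas phase, electronic energies, barriers from the separated molecules; the geometries come from B3LYP-D3(BJ)/def2-SVP. Between B3LYP/def2-SVP and B3LYP-D3(BJ)/def2-SVP this step's barrier moves by -9.7 kcal/mol: from 17.8 kcal/mol to 8.1 kcal/mol. For that change the class's median is -8.8 kcal/mol over 255 steps computed alike; eight of ten lie between -10.2 kcal/mol and -7.4 kcal/mol; this step lies inside that span. In eight of ten or more of these steps the class's median, added to the barrier at B3LYP/def2-SVP, gave the barrier at B3LYP-D3(BJ)/def2-SVP to within 1.4 kcal/mol: on a next step of the class computed alike allow for that much. Tried on this step: 9.0 kcal/mol expected, 8.1 kcal/mol found at B3LYP-D3(BJ)/def2-SVP: off by 0.9 kcal/mol, inside the allowance.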